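Question: how high is the barrier of the step `c1(ccc(cc1)F)Cn1c(c(NC(C2CCCCCC2)=O)[c:4](c(c1)Br)[O-:5])=O.C[CH2:8][Br:1]>>C(c1ccc(cc1)F)n1cc(Br)[c:4]([O:5][CH2:8]C)c(c1=O)NC(C1CCCCCC1)=O.[Br-:1]`, and what does that number depend on?

In the substrate, the negatively charged oxygen O5 sits on the ring carbon C4. One ring neighbour of C4 bears the bromine, and the other bears the amide nitrogen. That amide ends in a seven-membered carbocycle. In the bromoethane, C8 carries a methyl group and Br1. The drawing shows a displacement of halide from an alkyl halide by an aryloxide. As drawn, O5-C8 forms and C8-Br1 breaks.

How high is the barrier in bare electronic energy? What does free energy make of it? How does the number change with the zero of the count?

For the answer, gas-phase electronic energy is meant, measured from the separated molecules, if nothing else is said. Structures and energies stem from a neural network potential named OrbMol v2. The calculation places on this step a 4.7 kcal/mol barrier in electronic energy above the separated molecules. The barrier belongs to a single starting conformer.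

The next kind of energy on the list is free energy, with a special treatment of the soft vibrations. The treatment of low modes after Grimme gives each vibration an entropy between that of a harmonic oscillator and that of a free rotor, closer to the rotor the softer the vibration, and keeps zero-point energy and enthalpy harmonic. The barrier measured from the isolated molecules climbs by 14.3 kcal/mol when free energy (1 atm, 298 K, Grimme's treatment of low modes) takes the place of electronic energy. In free energy, this step has a 19.0 kcal/mol barrier in free energy above the isolated molecules.

From where is the barrier counted? Two partners offer two zeros: the separated molecules, and the pair that they form at the minimum on the reactant side. In electronic energy, the pair gives the step a 15.2 kcal/mol barrier in electronic energy above the complex of the two partners. Counting from the partners' complex instead of the separate molecules adds 10.5 kcal/mol to the electronic barrier. In free energy, the same pair gives the step a 16.7 kcal/mol barrier in free energy above the complex of both partners. The potential mimics ωB97M-V with def2-TZVPD.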